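The reactant side as drawn holds two molecules, an aryl azide and a vinyl ester, and the whole step reads `FC(F)(F)c1ccc([N:4]=[N+:1]=[N-:7])cc1.CC(=O)O[CH:6]=[CH2:3]>>CC(=O)O[C@H:6]1[N:4](c2ccc(C(F)(F)F)cc2)[N:1]=[N:7][CH2:3]1`. In the pairing, partner A is `[N-:7]=[N+:1]=[N:4]c1ccc(C(F)(F)F)cc1`, which bears N1, N4 and N7, and partner B is `[CH2:3]=[CH:6]OC(C)=O`, which bears C3 and C6. The first carries a trifluoromethyl group opposite the azido group on the benzene ring; the second carries an acetoxy group on one alkene carbon. Two bonds form, N4-C6 and N7-C3, and a ring closes in the product. For the starting point, at the reactant end of the path the two partners lie side by side in one complex.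

Bond by bond, the Wiberg order (IAO basis, at B3LYP-D3(BJ)/def2-SVP) at the reactant end of the path, then at the transition state, then at the product end: N4-C6 0.00, 0.29, 0.98; N7-C3 0.00, 0.42, 1.00; N4-N1 1.49, 1.35, 1.11; C6-C3 1.91, 1.49, 0.98; N7-N1 2.33, 2.10, 1.84. For the two new links between the azido group and the vinyl group, at the transition state the bonds that form or break have gone through about the same share of their change in bond order: 29% to 42%. Over the bonds that form or break (N4-C6 and N7-C3), and not over those that only change their order, the synchronicity at the transition state comes to 0.82; at 1 all of them would have gone through the same share of their change in bond order.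

In e, and once more in the order reactant end of the path, transition state, product end, the labelled atoms bear these IAO charges, at B3LYP-D3(BJ)/def2-SVP: N4 -0.25, -0.21, -0.08; N1 0.34, 0.17, -0.02; N7 -0.15, -0.13, -0.16; C6 0.05, 0.08, 0.14; C3 -0.34, -0.30, -0.18. N1 is the middle nitrogen of the azido group, drawn with a formal positive charge between N4 and N7, and on the way to the transition state N1 has become more negative by 0.17 e: the largest such shift among the labelled atoms. The vinyl carbons C3 and C6 belong to the ester, and partner B as a whole bears a net charge of +0.11 e at the transition state: it has given up that much negative charge to the other partner. Reactant end of the path, transition state, product end: in that order, the sum of the Wiberg orders of the changing bonds that end at one atom: N1 (N4-N1 and N7-N1): 3.82, 3.45, 2.95, the transition state's neither the lowest nor the highest of the three by as much as 0.10.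

With the reacting atoms joined in a ring of five atoms at the transition state, the calculation gives a 16.7 kcal/mol barrier in electronic energy above the separated molecules at ωB97M-V/def2-TZVP//B3LYP-D3(BJ)/def2-SVP in the gas phase.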